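Let us start with what stands on the atoms that react. In `CC(C)(C)/[CH:7]=[N+:9](/C)[O-:8]` a tert-butyl group and a hydrogen sit on C7, and N9 carries a methyl group and O8, with a formal positive charge on N9 and a formal negative charge on O8. In `C[CH:5]=[CH2:2]` a methyl group sits on C5, while C2 is a methylene end.

We write the whole step on the board: `CC(C)(C)/[CH:7]=[N+:9](/C)[O-:8].C[CH:5]=[CH2:2]>>CC(C)(C)[C@@H:7]1[N:9](C)[O:8][CH2:2][C@@H:5]1C`

The step drawn here, read from left to right, is a 1,3-dipolar cycloaddition of a nitrone to an alkene.

Reading the product side, C7-C5 is a new bond and O8-C2 is a new bond, so two bonds form and a five-membered ring closes through C7, N9, O8, C2 and C5. C7-N9 drops to a single bond, and C5-C2 drops to a single bond. The tert-butyl group stays on C7 and the methyl group stays on C5, and these two carbons are now neighbours in the ring.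

We take our structures from B3LYP-D3(BJ)/def2-SVP: the saddle point and the minima on both sides are optimised there, and every other level we name is a single point on those structures. At the saddle point the reacting atoms form a ring of five atoms, and this transition state is exo, with the methyl group as the reference group. How high does that saddle point stand? What number does each of the other levels put on it, and how far is each from the number at the geometry's own level?

Unless something else is named, an energy here is an electronic energy at B3LYP-D3(BJ)/def2-SVP in the gas phase and a barrier is counted from the separated molecules.

On that footing, the optimised saddle point has a barrier of 18.5 kcal/mol in electronic energy above the separated molecules at B3LYP-D3(BJ)/def2-SVP in the gas phase. We take one basis set after another to begin with, and the first single point returns a barrier of 18.0 kcal/mol in electronic energy above the separated molecules at B3LYP-D3(BJ)/6-31G(d)//B3LYP-D3(BJ)/def2-SVP in the gas phase. The second returns a barrier of 23.7 kcal/mol in electronic energy above the separated molecules at B3LYP-D3(BJ)/def2-TZVP//B3LYP-D3(BJ)/def2-SVP in the gas phase. Now we change functional and basis set in one move, and the calculation arrives at a barrier of 23.1 kcal/mol in electronic energy above the separated molecules at M06-2X/6-311+G(d,p)//B3LYP-D3(BJ)/def2-SVP in the gas phase. Then comes a barrier of 25.3 kcal/mol in electronic energy above the separated molecules at ωB97X-D/def2-TZVP//B3LYP-D3(BJ)/def2-SVP in the gas phase.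

Now the energy of the whole step, from the reactants to the ring. At the geometry's own level we have a reaction energy of -23.6 kcal/mol in electronic energy between the separate, relaxed molecules of the two sides at B3LYP-D3(BJ)/def2-SVP in the gas phase. The single points, in the same sequence, begin with a reaction energy of -25.1 kcal/mol in electronic energy between the separate, relaxed molecules of the two sides at B3LYP-D3(BJ)/6-31G(d)//B3LYP-D3(BJ)/def2-SVP in the gas phase. Next stands a reaction energy of -16.0 kcal/mol in electronic energy between the separate, relaxed molecules of the two sides at B3LYP-D3(BJ)/def2-TZVP//B3LYP-D3(BJ)/def2-SVP in the gas phase. Then come a reaction energy of -27.7 kcal/mol in electronic energy between the separate, relaxed molecules of the two sides at M06-2X/6-311+G(d,p)//B3LYP-D3(BJ)/def2-SVP in the gas phase and a reaction energy of -24.5 kcal/mol in electronic energy between the separate, relaxed molecules of the two sides at ωB97X-D/def2-TZVP//B3LYP-D3(BJ)/def2-SVP in the gas phase.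

Back to the saddle point, and to the distance of each level from the one that supplied the structures. We keep the same sequence on the board. To begin, going from B3LYP-D3(BJ)/def2-SVP to B3LYP-D3(BJ)/6-31G(d)//B3LYP-D3(BJ)/def2-SVP, in electronic energy in the gas phase, moves the barrier, counted from the separated molecules, by 0.5 kcal/mol: the two values count as about the same. Next, going from B3LYP-D3(BJ)/def2-SVP to B3LYP-D3(BJ)/def2-TZVP//B3LYP-D3(BJ)/def2-SVP, in electronic energy in the gas phase, raises the barrier, counted from the separated molecules, by 5.2 kcal/mol. For the third single point, going from B3LYP-D3(BJ)/def2-SVP to M06-2X/6-311+G(d,p)//B3LYP-D3(BJ)/def2-SVP, in electronic energy in the gas phase, raises the barrier, counted from the separated molecules, by 4.6 kcal/mol. And for the fourth, going from B3LYP-D3(BJ)/def2-SVP to ωB97X-D/def2-TZVP//B3LYP-D3(BJ)/def2-SVP, in electronic energy in the gas phase, raises the barrier, counted from the separated molecules, by 6.8 kcal/mol.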